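`CC(C)C[C:3]#[N+:2][CH2-:7].CCC[C:4]#[N:8]`

Two bonds have to be made on this board, C3-C4 and C7-N8, and we read them off `CC(C)C[C:3]#[N+:2][CH2-:7].CCC[C:4]#[N:8]>>CCC[C:4]1=[N:8][CH2:7][N:2]=[C:3]1CC(C)C`. No bond is drawn as cut completely, and C4-N8 and N2-C3 are each drawn triple on the left and double on the right. The step drawn here, read from left to right, is a 1,3-dipolar cycloaddition of a nitrile ylide to a cyano group. Partner A is `[CH2-:7][N+:2]#[C:3]CC(C)C`, which bears N2, C3 and C7, and partner B is `CCC[C:4]#[N:8]`, which bears C4 and N8. C3 carries a branched chain of four carbons, C4 carries a straight chain of three carbons, and C7 is a bare methylene end. The product is a ring of five atoms.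

So we have several open questions on the board. How long are the new bonds at the saddle point? How far has each one come, and which partner gives electrons? How high is the barrier, and where does the step end?

Let us take the geometry to begin with. The optimised saddle point has C3-C4 at 2.23 Å and C7-N8 at 2.43 Å at the transition state. The ring in the product closes with C3-C4 at 1.50 Å at the product end of the path and C7-N8 at 1.45 Å.

Now we need a convention for the electronic picture: charges are IAO charges and bond orders are Wiberg bond orders in the IAO basis, at B3LYP-D3(BJ)/def2-SVP. How far have the new bonds come? C3-C4 has made 28% of its change in bond order at the transition state, and C7-N8 has made 21% of its change in bond order. On average the two forming bonds stand at 24% of their change in bond order, with a synchronicity of 0.85 at the transition state. The calculation also finds a bond order of 2.60 for C4-N8 at the transition state and a bond order of 1.52 for C7-N2. This is an early transition state, and the path has a single stage.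

For the flow of electrons, we compare the frontier orbitals of the two partners. The gap from the HOMO of partner A to the LUMO of partner B at B3LYP-D3(BJ)/def2-SVP, 5.9 eV, is smaller than the gap from the HOMO of partner B to the LUMO of partner A at B3LYP-D3(BJ)/def2-SVP, 8.8 eV. Then we follow one reacting atom on each partner through the charges. On partner A we read C7 with a charge of -0.30 e at the reactant end of the path and then C7 with a charge of -0.16 e at the transition state. On partner B we read N8 with a charge of -0.26 e at the reactant end of the path and then N8 with a charge of -0.33 e at the transition state.

Let us turn to energies, and we fix the terms: unless the sentence names something else, read every energy as electronic energy at M06-2X/def2-TZVP on geometries from B3LYP-D3(BJ)/def2-SVP in the gas phase and every barrier as measured from the complex of the two partners. What does it cost to bend each partner into shape? The electronic distortion energy of partner B at B3LYP-D3(BJ)/def2-SVP in the gas phase, 8.3 kcal/mol, is smaller than that of partner A, 12.0 kcal/mol. Between the bent partners we find an electronic interaction energy of -14.3 kcal/mol between the two distorted partners at the transition state at B3LYP-D3(BJ)/def2-SVP in the gas phase.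

How high is the barrier, then? The calculation gives a barrier that comes to 15.3 kcal/mol in electronic energy above the complex of the two partners at M06-2X/def2-TZVP//B3LYP-D3(BJ)/def2-SVP in the gas phase. And where does the step end? The ring closes the path with a reaction energy of -54.7 kcal/mol in electronic energy between the minima at the two ends of the path at M06-2X/def2-TZVP//B3LYP-D3(BJ)/def2-SVP in the gas phase.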